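`C[O:6][CH2:7][C:3]([NH:1][c:9]1[nH:2]c2c(-c3ncccn3)cc(-c3cncc(F)c3)cc2[n:4]1)=[O:8]`

Around the bond C3-N1 stand these neighbours: on C3 the carbonyl oxygen O8 and the methylene carbon C7, which carries the methoxy oxygen O6, and on N1 the hydrogen H1 and the ring carbon C9. The whole molecule is `C[O:6][CH2:7][C:3]([NH:1][c:9]1[nH:2]c2c(-c3ncccn3)cc(-c3cncc(F)c3)cc2[n:4]1)=[O:8]`. The step is a turn around the carbon-nitrogen bond of an N-aryl amide. C9 belongs to a benzimidazole, a benzene ring fused to an imidazole ring, and lies between N4 and a ring nitrogen that carries H2. The benzene half bears a pyrimidine ring beside the fused carbon of that nitrogen, and a fluoropyridine ring elsewhere on the same ring. No bond forms or breaks in this step, and one drawing serves for its start and its end. The source of both geometries and energies is OrbMol v2 (a neural network potential). The drawing leaves the shape open. Which of C9 and H1 faces O8 at each end? How far does N1 leave the plane of its neighbours at the top, and does the bond C3-N1 stretch there? Does the twist about N1-C9 stay the same? Does the methoxy arm stay still while the amide turns? Which oxygen lies near H2 at each stage, O8 or O6? What does the climb cost, and where does the end form lie in energy?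

The account begins with the atoms on N1. C9 and H1 trade places: C9 is on the side of O8 before the turn, H1 after the turn. At the saddle point the torsion angle O8-C3-N1-H1 comes to 67°; it is about 180° before the turn and about 5° after the turn. The torsion O8-C3-N1-C9 goes from about -5° before the turn to -65° at the transition state and to about 170° after the turn. At the saddle point C9 and H1 straddle the carbonyl plane and lean toward O8. OrbMol v2 imitates ωB97M-V/def2-TZVPD. The bonds and the nitrogen come next. At the transition state C3-N1 stands at 1.45 Å; it is 1.37 Å before the turn and 1.38 Å after the turn. The angle sum at N1 is 360° before the turn, about 340° at the transition state and 358° after the turn. C3-C7 runs from 1.53 Å through 1.51 Å in the transition structure to 1.53 Å. On the ring side, before the turn the twist about N1-C9 (zero when flat) is about 0°, at the transition state about 25°, after the turn about 30°. The arm on C3 takes part as well. A turn about C7-C3 comes with the motion: at the saddle point the torsion O6-C7-C3-O8 comes to 3°; it is about -10° before the turn and about 115° after the turn. H2 on the benzimidazole gives the last view of the motion. The contact H2···O8 is 2.2 Å before the turn, 3.0 Å in the transition state and 4.3 Å after the turn. Before the turn the distance H2···O6 is 4.9 Å, at the transition state 4.0 Å, after the turn 1.9 Å.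

The energies complete the account. Counting starts at the starting form, in gas-phase electronic energy. The step crosses a 17.6 kcal/mol barrier. The path started from one starting conformer. The step ends 2.5 kcal/mol above its start, and the end form meets a barrier of 15.1 kcal/mol for the way back. Just one of the two paths over the top was computed.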